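What could the forecaster see? The structures, the bonds that change, the level and the medium. What could it not see? Any number of the calculation. I take the same seat and read the drawing before anything else.

The step is this: `N#CC[N:3]=[N+:9]=[N-:2].C[C:6](C1CCCC1)=[CH2:4]>>C[C@:6]1(C2CCCC2)[N:2]=[N:9][N:3](CC#N)[CH2:4]1`.

The step drawn here, read from left to right, is a 1,3-dipolar cycloaddition of an azide to an alkene.

Partner A is `N#CC[N:3]=[N+:9]=[N-:2]`, which bears N2, N3 and N9, and partner B is `[CH2:4]=[C:6](C)C1CCCC1`, which bears C4 and C6.

I go through the atoms one by one. N3 carries the cyanomethyl group. N9 is the middle nitrogen of the chain, and N2 is its open end. C4 is a methylene end with nothing on it but hydrogens. C6 carries a methyl group and a cyclopentyl group. Two bonds form: N3-C4 and N2-C6. So the two ends of the nitrogen chain close onto the two carbons of the double bond. The product is a ring of five atoms: C6, N2, N9, N3 and C4. The product draws N2 and N9 joined by a double bond, N3 and N9 joined by a single one, and the C4-C6 double bond dropped to a single bond. Every atom of both partners stands in the product. That is all the drawing gives me.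

Now I follow the forecaster's reasoning. It runs on to the lengths, the barrier and the look of the transition state.

The forecaster expected the two forming bonds to be uneven. It reasoned that N3-C4 to the bare methylene carbon should be well advanced. The forecaster judged that N2-C6 should lag and stay considerably longer. It pictured that bond pointing at a carbon flanked by methyl and cyclopentyl. The forecaster reasoned that the groups on C6 should push the barrier up slightly. It thought the cyano group should pull the barrier down slightly. It concluded that the two effects should roughly cancel. The forecaster reasoned that trading two pi bonds for two sigma bonds and a ring should clearly release energy. It expected the forming distances to stay far above their final values. It concluded that the transition state should be central.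

I leave the forecast there and open the calculation. Lengths come before anything else, since they are the plainest thing to read.

I start with N3-C4. The optimised saddle point has N3-C4 measuring 2.19 Å at the transition state.

The forecast of 2.12 Å for N3-C4 turned out 0.07 Å too short, which counts as a hit.

The other new bond is N2-C6. The same structure has N2-C6 measuring 2.19 Å.

The forecast of 2.38 Å for N2-C6 turned out 0.19 Å too long.

N3-C4 at the transition state, 2.19 Å, and N2-C6, 2.19 Å, are about the same.

I need a yardstick for these two distances. The finished ring supplies it with N3-C4 measuring 1.46 Å at the product end of the path and N2-C6 measuring 1.50 Å.

Distances alone do not satisfy me, so I want bond orders next. Bond orders are Wiberg bond orders in the IAO basis and charges are IAO charges, at B3LYP-D3(BJ)/def2-SVP.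

The two new bonds stand at an N3-C4 bond order of 0.31 at the transition state and an N2-C6 bond order of 0.31. Partner A carries an N3-N9 bond order of 1.38 and an N9-N2 bond order of 2.13. Partner B carries a C4-C6 bond order of 1.54.

How many stages does the path have? Along the path the bonds change in one stage.

How far along is each new bond at the saddle point? N3-C4 has covered 32% of the way to its product bond order at the transition state. N2-C6 has covered 33% of the way to its product bond order. On average the two forming bonds stand at 32% of their change in bond order.

And the look of the saddle point as a whole? The blind forecast that the transition state would be central does not hold: the saddle point is early.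

That settles the geometry. I commit to it and move on to energies. Energies are given in electronic energy at ωB97M-V/def2-TZVP//B3LYP-D3(BJ)/def2-SVP in the gas phase and a barrier is counted from the complex of the two partners, unless something else is named.

I begin with the two ends of the path. The step carries a -31.1 kcal/mol reaction energy at ωB97M-V/def2-TZVP//B3LYP-D3(BJ)/def2-SVP in the gas phase, in electronic energy, between the minima at the two ends of the path.

What does it cost to bring each partner into its shape at the saddle point? Partner A comes with an electronic distortion energy of partner A of 21.7 kcal/mol at B3LYP-D3(BJ)/def2-SVP in the gas phase. Partner B comes with an electronic distortion energy of partner B of 7.4 kcal/mol at B3LYP-D3(BJ)/def2-SVP in the gas phase. Against these two costs stands an electronic interaction energy of -16.9 kcal/mol between the two distorted partners at the transition state at B3LYP-D3(BJ)/def2-SVP in the gas phase.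

The 21.7 kcal/mol of electronic energy to distort partner A, the 7.4 kcal/mol of electronic energy to distort partner B and the electronic interaction energy of -16.9 kcal/mol between them add up to the barrier of 12.2 kcal/mol in electronic energy above the separated molecules at B3LYP-D3(BJ)/def2-SVP in the gas phase.

One barrier remains. The climb comes out as a 23.5 kcal/mol barrier at ωB97M-V/def2-TZVP//B3LYP-D3(BJ)/def2-SVP in the gas phase, in electronic energy, above the complex of the two partners.

The blind forecast of 21.5 kcal/mol for the barrier in electronic energy above the complex of the two partners at ωB97M-V/def2-TZVP//B3LYP-D3(BJ)/def2-SVP in the gas phase turned out 2.0 kcal/mol too low, which counts as a hit.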